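As drawn, the step is `C[c:7]1[cH:1]o[c:9](O)[cH:3]1>>C[C:7]1=[CH:3][C:9]2(O)O[CH:1]21`, with a methyl group on C7, a hydroxyl group on C9, and one hydrogen each on C1 and C3. In this step, as in every member of its class, a carbon-carbon bond forms, an aromatic carbon-carbon bond becomes a double bond, two aromatic carbon-carbon bonds become single bonds and two aromatic carbon-oxygen bonds become single bonds; the members are steps that start from one molecule, all from a public data set and recomputed here. Of a structure only the changing bonds, and which of them have an atom in common, decide on membership; 10 non-hydrogen atoms is the largest member's size.

The starting molecule is a furan, an aromatic five-membered ring of four carbons and one oxygen. The ring oxygen joins C1 to C9, C7 stands between C1 and C3, and C3 stands between C7 and C9. Both C1 and C9 are therefore direct neighbours of the ring oxygen, and the hydroxyl group sits on the carbon that also carries that oxygen. The methyl-bearing C7 has no bond to oxygen. In the furan, C1 and C9 have no bond to each other: they are linked through the oxygen on one side and through C7 and C3 on the other. In this step, C9-C1 forms across the ring. C9-C3 drops to a single bond, C7-C1 drops to a single bond, and C7-C3 rises to a double bond. The product, `C[C:7]1=[CH:3][C:9]2(O)O[CH:1]12`, is a four-membered carbon ring with one double bond, fused along its new bond to a three-membered ring that holds the oxygen. C1 now bears a hydrogen and four-ring and three-ring partners through single bonds alone, and C9 bears the hydroxyl group in the same way.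

Electronic energies in the gas phase, barriers from the minimum at the reactant end of the path; both levels on geometries from B3LYP-D3(BJ)/def2-SVP. The barrier of this step: 92.3 kcal/mol at B3LYP-D3(BJ)/def2-SVP; 89.0 kcal/mol at ωB97M-V/def2-TZVP; the move, -3.3 kcal/mol. That move has a median of -2.3 kcal/mol in its class (61 steps computed alike) and runs from -3.2 kcal/mol to -1.2 kcal/mol in eight of ten: this step lies under the lower end of that span. The barrier at ωB97M-V/def2-TZVP of a next step computed alike is estimated by its barrier at B3LYP-D3(BJ)/def2-SVP with the class's median added, give or take 1.1 kcal/mol: in the class itself that held for eight of ten or more of the steps. Left as it stands, this step's 92.3 kcal/mol at B3LYP-D3(BJ)/def2-SVP lies 3.3 kcal/mol from its barrier at ωB97M-V/def2-TZVP; once the median is added the distance is 1.0 kcal/mol (the sum: 90.0 kcal/mol): within the allowance; the allowance is the greater distance from the median to an end of the span, so a step past the end nearer the median may still lie within it. This step is one of the 61 steps counted.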